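`C1CC1/[N:9]=[CH:5]/[CH:3]=[CH:6]\[CH3:1]`

A student asks: how high is the barrier of this step, and how far does the number differ from one level of theory to another?

Start with the atoms as drawn. The molecule carries a three-membered carbon ring. That ring stands on N9, and N9 holds a double bond to C5. C5 is joined to C3, C3 holds a double bond to C6, and C6 bears C1, a methyl carbon with H1 among its hydrogens. So C1 and N9 lie at the two ends of one chain of five atoms. The reaction as drawn is `C1CC1/[N:9]=[CH:5]/[CH:3]=[CH:6]\[CH3:1]>>C1CC1[NH:9]/[CH:5]=[CH:3]\[CH:6]=[CH2:1]`. As drawn, from left to right, this step is a [1,5] sigmatropic shift of hydrogen from a methyl group, cis to the imine carbon and facing the lone pair of nitrogen, to the nitrogen of a 1-azadiene, giving a dienamine.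

Now read the bonds. H1-N9 forms and H1-C1 breaks. Along the chain, C1-C6 rises to a double bond, C3-C5 rises to a double bond, C6-C3 drops to a single bond and C5-N9 drops to a single bond.

The saddle point and the minima on both sides were optimised at B3LYP-D3(BJ)/def2-SVP, and every other level here is a single point on those geometries. Two questions stand open. How high is the barrier at that level? What do the other levels give for this saddle point?

A word on the convention: unless something else is named, an energy here is an electronic energy at B3LYP-D3(BJ)/def2-SVP in the gas phase and a barrier is counted from the reactant at its lowest located minimum. The calculation arrives at a barrier of 28.6 kcal/mol above the reactant at its lowest located minimum, in electronic energy at B3LYP-D3(BJ)/def2-SVP in the gas phase. Keep the functional and swap the basis set, on those same geometries, and the result is a barrier of 32.6 kcal/mol above the reactant at its lowest located minimum, in electronic energy at B3LYP-D3(BJ)/6-31G(d)//B3LYP-D3(BJ)/def2-SVP in the gas phase. Another functional enters next, on the same geometries, with a barrier of 31.8 kcal/mol above the reactant at its lowest located minimum, in electronic energy at M06-2X/6-311+G(d,p)//B3LYP-D3(BJ)/def2-SVP in the gas phase. That functional with a second basis set yields a barrier of 32.2 kcal/mol above the reactant at its lowest located minimum, in electronic energy at M06-2X/def2-TZVP//B3LYP-D3(BJ)/def2-SVP in the gas phase. A third functional comes with a barrier of 32.4 kcal/mol above the reactant at its lowest located minimum, in electronic energy at ωB97M-V/def2-TZVP//B3LYP-D3(BJ)/def2-SVP in the gas phase. The remaining level has a barrier of 29.6 kcal/mol above the reactant at its lowest located minimum, in electronic energy at ωB97X-D/def2-SVP//B3LYP-D3(BJ)/def2-SVP in the gas phase.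

What about the product end of the path, in the same order? The starting level has a reaction energy of 4.1 kcal/mol between the reactant and the product, each at its lowest located minimum, in electronic energy at B3LYP-D3(BJ)/def2-SVP in the gas phase. Its partner with the other basis set has a reaction energy of 8.5 kcal/mol between the reactant and the product, each at its lowest located minimum, in electronic energy at B3LYP-D3(BJ)/6-31G(d)//B3LYP-D3(BJ)/def2-SVP in the gas phase. The next entry is a reaction energy of 4.0 kcal/mol between the reactant and the product, each at its lowest located minimum, in electronic energy at M06-2X/6-311+G(d,p)//B3LYP-D3(BJ)/def2-SVP in the gas phase. After it stands a reaction energy of 4.0 kcal/mol between the reactant and the product, each at its lowest located minimum, in electronic energy at M06-2X/def2-TZVP//B3LYP-D3(BJ)/def2-SVP in the gas phase. Then comes a reaction energy of 4.8 kcal/mol between the reactant and the product, each at its lowest located minimum, in electronic energy at ωB97M-V/def2-TZVP//B3LYP-D3(BJ)/def2-SVP in the gas phase. The calculation closes this series with a reaction energy of 3.5 kcal/mol between the reactant and the product, each at its lowest located minimum, in electronic energy at ωB97X-D/def2-SVP//B3LYP-D3(BJ)/def2-SVP in the gas phase.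

Return to the barrier and ask how far each of these levels lies from the starting value. Take the basis set swap to begin with: with B3LYP-D3(BJ)/def2-SVP as the reference, B3LYP-D3(BJ)/6-31G(d)//B3LYP-D3(BJ)/def2-SVP gives a barrier, counted from the reactant at its lowest located minimum, that is 4.0 kcal/mol higher, in electronic energy in the gas phase. For the next pair of levels, with B3LYP-D3(BJ)/def2-SVP as the reference, M06-2X/6-311+G(d,p)//B3LYP-D3(BJ)/def2-SVP gives a barrier, counted from the reactant at its lowest located minimum, that is 3.2 kcal/mol higher, in electronic energy in the gas phase. The second of that pair reads the same way: with B3LYP-D3(BJ)/def2-SVP as the reference, M06-2X/def2-TZVP//B3LYP-D3(BJ)/def2-SVP gives a barrier, counted from the reactant at its lowest located minimum, that is 3.6 kcal/mol higher, in electronic energy in the gas phase. Finally, with B3LYP-D3(BJ)/def2-SVP as the reference, ωB97M-V/def2-TZVP//B3LYP-D3(BJ)/def2-SVP gives a barrier, counted from the reactant at its lowest located minimum, that is 3.8 kcal/mol higher, in electronic energy in the gas phase.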